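Five atoms form the ring in which the bonds change, as the trifluoromethyl member has it: `FC(F)(F)[C:4]#[N+:2][O-:5].C[C:1](C)=[N:6]C1CC1>>C[C:1]1(C)[O:5][N:2]=[C:4](C(F)(F)F)[N:6]1C1CC1`. C4, N2 and O5 belong to `FC(F)(F)[C:4]#[N+:2][O-:5]`; C1 and N6 belong to `C[C:1](C)=[N:6]C1CC1`. Two bonds form, C4-N6 and O5-C1, and they close that ring. N6-C1 drops to a single bond, and C4-N2 drops from a triple to a double bond.

What has to be known before anything is compared? What varies, and where it stands. All four members share the partner that carries C1 and N6, with two methyl groups on C1 and a cyclopropyl ring on N6. The one thing that changes is the group on C4, and it stands directly on an atom that takes up a new bond. In the chloro member, `[O-:5][N+:2]#[C:4]Cl`, chlorine is bonded to C4. In the other three a carbon is bonded there: in the trifluoromethyl member it bears three fluorines, in the methyl member, `CC#[N+][O-]`, three hydrogens, and in the vinyl member, `C=CC#[N+][O-]`, it starts a carbon-carbon double bond. The ring at the transition state has five atoms in each of them. A claim about one member alone tells nothing about the series, and each question has to be put to all four.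

How high is each barrier? A comparison needs a stated convention: unless the sentence names something else, read every energy as electronic energy at ωB97M-V/def2-TZVP on geometries from B3LYP-D3(BJ)/def2-SVP in the gas phase and every barrier as measured from the separated molecules. The calculation then ranks the members, in rising order of the barrier in electronic energy above the separated molecules at ωB97M-V/def2-TZVP//B3LYP-D3(BJ)/def2-SVP in the gas phase: the chloro member, 6.3 kcal/mol, and the trifluoromethyl member, 6.7 kcal/mol, about the same; the vinyl member, 9.0 kcal/mol; the methyl member, 10.5 kcal/mol. The four span a range of 4.2 kcal/mol between the lowest and the highest value of the barrier in electronic energy above the separated molecules at ωB97M-V/def2-TZVP//B3LYP-D3(BJ)/def2-SVP in the gas phase in the series.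

A ranking alone names no companion quantity. Each candidate has to be tested singly. The reaction energy is the one to test at the outset, and the calculation supplies it, in rising order of the reaction energy in electronic energy between the separate, relaxed molecules of the two sides at ωB97M-V/def2-TZVP//B3LYP-D3(BJ)/def2-SVP in the gas phase: the chloro member, -57.8 kcal/mol; the trifluoromethyl member, -52.9 kcal/mol; the methyl member, -47.7 kcal/mol; the vinyl member, -45.9 kcal/mol. Does the reaction energy go along with the barrier here? Among the four members, in four of the five pairs that differ in both, the lower barrier in electronic energy above the separated molecules at ωB97M-V/def2-TZVP//B3LYP-D3(BJ)/def2-SVP in the gas phase goes with the lower reaction energy between the separate, relaxed molecules of the two sides, in the other one with the higher. The next thing to know is where on the path the saddle point lies.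

Any word on how far a bond has come needs its terms defined: bond orders are Wiberg bond orders in the IAO basis and charges are IAO charges, at B3LYP-D3(BJ)/def2-SVP. On the position of the saddle point, the transition state is early in all four members. Which of the two new bonds has come further? Take two members: at the transition state of the vinyl member, C4-N6 is further along than O5-C1. Likewise, at the transition state of the trifluoromethyl member, O5-C1 is less advanced than C4-N6. For O5-C1 the optimised structures run, in rising order of the length of O5-C1 at the transition state: the methyl member, 2.44 Å; the vinyl member, 2.62 Å; the chloro member, 2.68 Å; the trifluoromethyl member, 2.94 Å. Does the O5-C1 distance go along with the barrier here? Among the four members, in every pair that differs in both, the lower barrier in electronic energy above the separated molecules at ωB97M-V/def2-TZVP//B3LYP-D3(BJ)/def2-SVP in the gas phase goes with the longer O5-C1 distance at the transition state. Then the charge on C4 has to be known, and the calculation has it, in rising order of the charge on C4 at the transition state: the chloro member, -0.03 e, and the trifluoromethyl member, -0.02 e, about the same; the vinyl member, 0.08 e, and the methyl member, 0.09 e, about the same. Does the charge on C4 go along with the barrier here? Among the four members, in every pair that differs in both, the lower barrier in electronic energy above the separated molecules at ωB97M-V/def2-TZVP//B3LYP-D3(BJ)/def2-SVP in the gas phase goes with the more negative charge on C4 at the transition state; in one further pair the barrier differs though that charge does not.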